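How far along its path does the saddle point lie for `Fc1c(F)c(F)c([C:8]2=[CH:7][CH2:10][CH:4]=[CH:11][CH2:6]2)c(F)c1F>>Fc1c(F)c(F)c(-[c:8]2[cH:7][cH:10][cH:4][cH:11][cH:6]2)c(F)c1F.[H][H]`, and where does that place stand among steps of the same class?

Start with the bonds that have to be made and broken. H10 and H6 must end up joined to each other, so H10-H6 forms, while H10-C10 breaks and C6-H6 breaks.

As drawn, from left to right, this step is a loss of dihydrogen from a cyclohexa-1,4-diene to an arene.

Now read the two sides slowly. On the left stands the diene `Fc1c(F)c(F)c(C2=CCC=CC2)c(F)c1F`; on the right stand the product `Fc1c(F)c(F)c(-c2ccccc2)c(F)c1F` and the dihydrogen `[H][H]`. To keep the atoms in view, here is the diene again with its labels: `Fc1c(F)c(F)c([C:8]2=[CH:7][CH2:10][CH:4]=[CH:11][CH2:6]2)c(F)c1F`.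

The ring that reacts has six carbon atoms. Walking round it, you meet C8, C7, C10, C4, C11 and C6, and C6 closes back onto C8. C10 and C6 are the two saturated ring carbons, and each carries a pair of hydrogen atoms: H10 belongs to the pair on C10, H6 to the pair on C6. The other hydrogen of each pair stays where it is. C10 and C6 stand opposite each other in the ring, with C7 and C8 between them on one side and C4 and C11 on the other.

What does the ring bear? C7, C4 and C11 each carry one hydrogen atom. C8 carries no hydrogen; it bears the one substituent, a benzene ring with five fluorine atoms. C8 is bonded directly to C6, so this fluorinated ring stands next to one of the two carbons that give up a hydrogen. C10 has C7 and C4 as its neighbours, and each of those carries a hydrogen atom.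

The ring bonds change as well. C10-C7, C10-C4, C8-C6 and C6-C11, drawn single on the left, gain double-bond character in the product ring. C7-C8 and C11-C4, drawn double on the left, become bonds of that same ring. The fluorinated ring keeps its five fluorine atoms, and its link to the other ring stays in place. The product is two six-membered rings joined by that link, one with five fluorine atoms and one with five hydrogen atoms.

The path runs from the saddle point down to the diene on one side and to the two products on the other.

A bond's progress is the share made of its change in Wiberg bond order from end to end of the path; the energies, electronic, in the gas phase, at B3LYP-D3(BJ)/def2-SVP, count from the minimum at the reactant end of the path. The barrier comes to 45.9 kcal/mol, the reaction energy to -2.8 kcal/mol. At the saddle point H10-H6 measures 1.03 Å (bond order 0.43), H10-C10 measures 1.51 Å (bond order 0.45) and C6-H6 measures 1.50 Å (bond order 0.46). There the three forming and breaking bonds have come 48% of their way on the mean; in its class, 45 steps computed alike, the median is 47% and eight of ten lie between 46% and 48%: this step lies at the upper edge of that span. Cut in two at their median reaction energy, -3.4 kcal/mol, these steps part so: the more downhill half has its saddle points at a median of 46%, the other half at 48%: in this class the bonds have come less far at the saddle points of the more downhill steps; this step is of the less downhill half. Beside two other classes computed alike, from the most downhill on, each with its median reaction energy and the median of how far the bonds have come at its saddle points: 405 steps of the kind a 1,3-dipolar cycloaddition of a sulfine (a thiocarbonyl oxide) to an alkyne: -57.5 kcal/mol, 30%; 195 steps of the kind a rearrangement of an isocyanide to a nitrile: -19.3 kcal/mol, 61%; this step's own class, 45 steps: -3.4 kcal/mol, 47%. At the more reliable ωB97M-V/def2-TZVP the median reaction energy for the 1,3-dipolar cycloaddition of a sulfine to an alkyne would be about -50 kcal/mol in place of -57.5 kcal/mol.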